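I look at the drawing: `CC[S@:2](=O)[O:3][CH2:8][C:1]#[C:6]C(C)(C)C>>CC[S@:2](=O)(=[O:3])[C:6](C(C)(C)C)=[C:1]=[CH2:8]`. S2 carries an ethyl group and a doubly bonded oxygen, and it is tied to O3. O3 sits on C8, a methylene carbon. C8 sits on C1, and C1 is triple-bonded to C6. C6 carries a tert-butyl group. So S2 and C6 lie at the two ends of the chain S2, O3, C8, C1, C6.

What must change? C6-S2 forms. C8-O3 breaks. C1-C8 rises to a double bond. O3-S2 rises to a double bond. The triple bond C6-C1 drops to a double bond. The step drawn here, read from left to right, is a [2,3] rearrangement of a propargyl sulfinate to an allenyl sulfone.

I fix the structures now. The saddle point and the minima on both sides were optimised at B3LYP-D3(BJ)/def2-SVP, and at the saddle point the reacting atoms form a ring of five atoms. Each other level is a single point on those structures. How high is the barrier at the geometry's own level? What does each other level give for this one saddle point? How far does each number stand from the geometry's own? I leave these open and take them in order.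

Read every energy as electronic energy at B3LYP-D3(BJ)/def2-SVP in the gas phase unless the sentence names something else, and every barrier as measured from the reactant at its lowest located minimum. I begin with the geometry's own level, where the step faces a 31.9 kcal/mol barrier at B3LYP-D3(BJ)/def2-SVP in the gas phase, in electronic energy, above the reactant at its lowest located minimum. I keep the functional and swap the basis set, and the step faces a 26.5 kcal/mol barrier at B3LYP-D3(BJ)/def2-TZVP//B3LYP-D3(BJ)/def2-SVP in the gas phase, in electronic energy, above the reactant at its lowest located minimum. A second functional on the first basis set brings a 32.3 kcal/mol barrier at PBE0-D3(BJ)/def2-SVP//B3LYP-D3(BJ)/def2-SVP in the gas phase, in electronic energy, above the reactant at its lowest located minimum. A third functional on that basis set brings a 37.6 kcal/mol barrier at ωB97X-D/def2-SVP//B3LYP-D3(BJ)/def2-SVP in the gas phase, in electronic energy, above the reactant at its lowest located minimum. The third functional on another basis set brings a 35.6 kcal/mol barrier at ωB97X-D/6-311+G(d,p)//B3LYP-D3(BJ)/def2-SVP in the gas phase, in electronic energy, above the reactant at its lowest located minimum.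

Now the far end of the path. Where does the product stand against the reactant? The geometry's own level has a -1.0 kcal/mol reaction energy at B3LYP-D3(BJ)/def2-SVP in the gas phase, in electronic energy, between the reactant and the product, each at its lowest located minimum. The basis set swap brings a -12.6 kcal/mol reaction energy at B3LYP-D3(BJ)/def2-TZVP//B3LYP-D3(BJ)/def2-SVP in the gas phase, in electronic energy, between the reactant and the product, each at its lowest located minimum. The second functional brings a -4.1 kcal/mol reaction energy at PBE0-D3(BJ)/def2-SVP//B3LYP-D3(BJ)/def2-SVP in the gas phase, in electronic energy, between the reactant and the product, each at its lowest located minimum. The third functional on the first basis set brings a -0.9 kcal/mol reaction energy at ωB97X-D/def2-SVP//B3LYP-D3(BJ)/def2-SVP in the gas phase, in electronic energy, between the reactant and the product, each at its lowest located minimum. On the other basis set it brings a -1.8 kcal/mol reaction energy at ωB97X-D/6-311+G(d,p)//B3LYP-D3(BJ)/def2-SVP in the gas phase, in electronic energy, between the reactant and the product, each at its lowest located minimum.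

Back to the saddle point, and to the third question. I keep the same order of levels. Going from B3LYP-D3(BJ)/def2-SVP to B3LYP-D3(BJ)/def2-TZVP//B3LYP-D3(BJ)/def2-SVP, in electronic energy in the gas phase, lowers the barrier, counted from the reactant at its lowest located minimum, by 5.4 kcal/mol. For the second functional, going from B3LYP-D3(BJ)/def2-SVP to PBE0-D3(BJ)/def2-SVP//B3LYP-D3(BJ)/def2-SVP, in electronic energy in the gas phase, moves the barrier, counted from the reactant at its lowest located minimum, by 0.4 kcal/mol, which counts as about the same. For the third functional on the first basis set, going from B3LYP-D3(BJ)/def2-SVP to ωB97X-D/def2-SVP//B3LYP-D3(BJ)/def2-SVP, in electronic energy in the gas phase, raises the barrier, counted from the reactant at its lowest located minimum, by 5.7 kcal/mol. On the other basis set, going from B3LYP-D3(BJ)/def2-SVP to ωB97X-D/6-311+G(d,p)//B3LYP-D3(BJ)/def2-SVP, in electronic energy in the gas phase, raises the barrier, counted from the reactant at its lowest located minimum, by 3.7 kcal/mol. Outside that comparison, ωB97M-V/def2-TZVP, which benchmarks usually find more accurate, gives this step a barrier of 32.1 kcal/mol and a reaction energy of -11.3 kcal/mol on the same geometries.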